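Look at the ring before anything else. The reactant `O[c:5]1[cH:6]c[n:2][nH:1]1` is a five-membered ring with two neighbouring nitrogens, N1 and N2. N1 carries a hydrogen and is bonded to C5. C5 carries the hydroxyl group, and next to it stands C6 with the hydrogen H6. Now look at the product, `O[C@@H:5]1[C+:6]=C[N-:2][NH:1]1`. H6 has moved over to the neighbouring carbon. So C5-H6 forms and C6-H6 breaks. C5 now has four single bonds, C6 is drawn with a positive charge and N2 with a negative one. The three reacting atoms, C5, C6 and H6, make a ring of three atoms at the transition state.

What would you expect from the drawings alone? A forecaster who saw only the structures reasoned that the shift would be costly, since a charge-separated ring has to be made from a neutral one with nothing around it. The forecaster thought that the barrier should lie above that cost. It reasoned that the old bond to H6 would have to stretch for the hydrogen to bridge, and that the new bond would develop only near the midpoint. The forecaster argued that the two charges would appear only at the end, so the transition state should look like the product. With one hydrogen moving and no stopping place, the forecaster expected one continuous passage.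

Now walk the path with me. Two conventions are needed: energies are given in electronic energy at B3LYP-D3(BJ)/def2-SVP in the gas phase, unless something else is named, and a barrier is counted from the minimum at the reactant end of the path. Also, the bond orders are of Wiberg's kind, in the IAO basis.

Where does H6 stand on the way up? Keep your eye on its two distances to carbon: 28% into the stretch of the path in which the bonds change, the energy at B3LYP-D3(BJ)/def2-SVP stands at 65.9 kcal/mol; C5-H6 is 1.50 Å long (bond order 0.18), C6-H6 is 1.21 Å long (0.72).

Next, go on toward the product end and ask the same of the same two bonds. There, 95% into that stretch the energy stands at 83.0 kcal/mol; C5-H6 is 1.14 Å long (bond order 0.79), C6-H6 is 1.86 Å long (0.09).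

How high is the top? At the level of the path, the calculation gives an 83.6 kcal/mol barrier in electronic energy above the minimum at the reactant end of the path at B3LYP-D3(BJ)/def2-SVP in the gas phase, and beside it an 80.6 kcal/mol barrier in electronic energy above the minimum at the reactant end of the path at ωB97M-V/def2-TZVP//B3LYP-D3(BJ)/def2-SVP in the gas phase. On the height, the blind forecast of 70.0 kcal/mol for the barrier in electronic energy above the minimum at the reactant end of the path at B3LYP-D3(BJ)/def2-SVP in the gas phase came out 13.6 kcal/mol too low.

Where on the path does that top sit? As the calculation places it, the transition state lies at 75% of the stretch of the path in which the bonds change. On the position, the blind forecast that the transition state would be late holds: the transition state is late.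

How far are the two bonds to H6 at that place? At this level, C6-H6 and C5-H6 are about equally far along at the transition state. On the sequence, the blind forecast that C6-H6 would change before C5-H6 along the path stays open: the calculation does not settle it.

And does the path pause anywhere between its two ends? On its shape, the forecast that the path would run in one stage holds: the path has a single stage.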